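Look at the reaction as drawn, and start with what sits on the reacting atoms: `Fc1ccc([C:5]#[N+:1][CH2-:2])cc1.C[C:8](C(F)F)=[O:3]>>C[C@:8]1(C(F)F)[C:5](c2ccc(F)cc2)=[N:1][CH2:2][O:3]1`. As drawn, from left to right, this step is a 1,3-dipolar cycloaddition of a nitrile ylide to a carbonyl group.

Who are the two partners? On the left stands the ylide `[CH2-:2][N+:1]#[C:5]c1ccc(F)cc1`, with a chain of three reacting atoms: C5, N1 and C2. What does C5 carry? A para-fluorophenyl group, and a triple bond joins it to N1. You find the formal positive charge on N1, while C2 is a methylene end with the formal negative charge. The other partner is the ketone `C[C:8](=[O:3])C(F)F`. Its carbonyl carbon, C8, carries a methyl group and a difluoromethyl group, and a double bond joins it to O3.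

What do you find on the right? One molecule, `C[C@@]1(C(F)F)OCN=C1c1ccc(F)cc1`, drawn with no formal charges. It contains a five-membered ring with one oxygen and one nitrogen among its members.

Which bonds are new? C5-C8 forms, joining the ylide's aryl-bearing carbon to the carbonyl carbon. C2-O3 forms as well, joining the methylene end to the carbonyl oxygen. And what is gone? The double bond of the carbonyl group: C8-O3 drops to a single bond. The triple bond of the ylide is gone too, with C5 and N1 joined by a double bond in the product. What does C8 carry now? Four different groups: methyl, difluoromethyl, C5 and O3. The product is drawn with one configuration at that centre.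

All energies are electronic energies in the gas phase; a reaction energy is the difference between the separate, relaxed molecules of the two sides; the two levels differ in how the energy is computed, not in the structures: the geometries are those of B3LYP-D3(BJ)/def2-SVP. From B3LYP-D3(BJ)/def2-SVP to B3LYP-D3(BJ)/def2-TZVP this step's reaction energy goes from -58.5 kcal/mol to -51.1 kcal/mol; that is a shift of +7.4 kcal/mol. In this class, with 51 steps counted, shifts run from +3.8 kcal/mol to +7.0 kcal/mol in eight cases of ten, with a median of +4.8 kcal/mol; this step, one of those counted, lies over that span. As to a further step of the class, add 4.8 kcal/mol to the value at B3LYP-D3(BJ)/def2-SVP, and the result estimates that step's reaction energy at B3LYP-D3(BJ)/def2-TZVP, usually to within 2.2 kcal/mol, that span's farthest reach from its median; the margin is on the shift between the two levels alone, not on how accurate either level is. Worked on this step, -58.5 kcal/mol plus 4.8 kcal/mol makes -53.7 kcal/mol; the calculation at B3LYP-D3(BJ)/def2-TZVP has -51.1 kcal/mol, a gap of 2.6 kcal/mol, outside the margin.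

How often such an estimate holds was counted on some computed cases of the class; for further cases it may hold less often.

B3LYP-D3(BJ)/def2-TZVP puts this step's reaction energy too high: on the same geometries ωB97M-V/def2-TZVP gives -62.4 kcal/mol.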